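How far, and which way, is the barrier of this step corrected, and what margin do I keep for a further step of its kind?

Start with the groups on and next to the reacting atoms in `C[C:3](=[O:8])/[CH:2]=[CH:1]/O>>C[C:3]1=[CH:2][C@@H:1](O)[O:8]1`: C3 carries a methyl group and is double-bonded to O8, and C1, at the other end of the C1-C2 double bond, carries a hydroxyl group and one hydrogen. Sorted by what happens to the bonds, this step stands with steps that start from one molecule, from a public data set, recomputed at one level, in which likewise a carbon-oxygen bond forms, a carbon-carbon single bond becomes a double bond, a carbon-carbon double bond becomes a single bond and a carbon-oxygen double bond becomes a single bond. For the class it counts which bonds change and which of them share an atom, nothing else in the molecule; no member has more than 8 non-hydrogen atoms.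

The reactant is one open chain: the methyl carbon, C3, C2 and C1 stand in a row, with the carbonyl oxygen O8 on C3 and the hydroxyl oxygen on C1. C2 bears one hydrogen and links the carbonyl carbon C3 to C1. This molecule is a ketone and an enol at once, and its double bond is drawn with the hydroxyl group and C3 on opposite sides. The new bond C1-O8 forms between the carbonyl oxygen and the carbon that bears the hydroxyl group. C1-C2 drops to a single bond. C3-C2 rises to a double bond. C3-O8 drops to a single bond. The product is a four-membered ring of C3, C2, C1 and O8: C3 now bears a double bond to C2 and a single bond to O8, and C1 is a saturated carbon bonded to O8, drawn with one defined configuration.

In this class one molecule passes through the saddle point; level, geometries and harmonic frequencies: B3LYP-D3(BJ)/def2-SVP, gas phase; both barriers count from the minimum at the reactant end of the path. At absolute zero the vibrations still hold energy, the zero-point energy; its change up to the saddle point corrects the electronic barrier. This step has an electronic barrier of 39.7 kcal/mol; with zero-point energy it stands at 39.1 kcal/mol: a correction of -0.6 kcal/mol. 108 steps of the class are counted: their median correction is -0.9 kcal/mol, and four of five run from -1.6 kcal/mol to -0.3 kcal/mol; this step's correction lies inside that range. A margin of 0.7 kcal/mol around the electronic barrier less 0.9 kcal/mol took in at least four in five of these steps: keep it for a further step. The rule's answer for this step is 38.8 kcal/mol, the calculated barrier 39.1 kcal/mol; they part by 0.3 kcal/mol: inside the margin.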